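What could the forecaster see? It had the drawn structures, the bonds that change, the level and the medium. It saw no number of the calculation. The step as drawn is `c1c(N/C(S)=N\[c:9]2[cH:7][c:1](ccc2)N/C(S)=N/c2cc(c(C(OC(C)C)=O)cc2)O)ccc(C(OC(C)C)=O)c1O.[CH3:3]>>C(c1c(O)cc(cc1)N/C(=N\[C:9]1C=CC=[C:1](N/C(S)=N/c2cc(O)c(cc2)C(=O)OC(C)C)[C@H:7]1[CH3:3])S)(=O)OC(C)C`. As drawn, the step is an attack of a small carbon radical at a ring carbon of a six-membered aromatic ring. The carbon of the methyl radical is C3, and the ring carbon that receives it is C7. C7 is joined to C1 and to C9, and each of these two carries a nitrogen. What has to be known? Two things: the height of the barrier, and the length of C7-C3 at the transition state. A drawing gives neither.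

The forecaster reasoned that the adduct would be a cyclohexadienyl radical with C7 tetrahedral. It expected the step to cost the ring its aromatic stabilisation, repaid in part by the new sigma bond. It thought the unpaired electron would spread mainly over the carbons ortho and para to C7. The forecaster argued that the nitrogen lone pairs should stabilise this developing radical. The forecaster judged that an approach from above the ring face should cost little. Polar effects were thought to count for little with so weakly polar a radical. The forecaster also expected dispersion attraction from the large substrate to pull the transition state slightly down in electronic energy. To the forecaster, all this pointed to a barrier slightly below that of an unsubstituted ring. It reasoned that the transition state should be early, so the forming bond should remain long.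

Now the calculation. The measure is gas-phase electronic energy, from the separated molecules. The origin of both geometries and energies is OrbMol v2, a neural network potential.

What energy separates reactants and product? The calculation arrives at a -23.2 kcal/mol reaction energy between the separated, relaxed molecules of both sides. At this level the lost aromatic stabilisation is more than repaid, so the guess of a partial repayment did not hold. And how high is the climb to the transition state? The reactants face a barrier that comes to 5.8 kcal/mol. The blind guess of 7.5 kcal/mol for the barrier lay 1.7 kcal/mol too high. The path began from one initial conformer.

What, then, of the ring bonds on either side of the attacked carbon, C9-C7 and C1-C7? The ring of the reactant has C9-C7 measuring 1.39 Å at the path's reactant end beside C1-C7 of length 1.39 Å at the start of the path. The next picture has C9-C7 of length 1.42 Å at the saddle beside C1-C7 measuring 1.41 Å in the transition structure. The third has C9-C7 measuring 1.51 Å at the path's end beside C1-C7 at 1.51 Å in the path's last minimum.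

One question remains, and it concerns the new bond itself: how long is it at the saddle point? The optimised product has C7-C3 at 1.54 Å at the product end of the path, set against a C7-C3 distance of 2.24 Å in the transition state. The guess of 2.28 Å for C7-C3 was 0.04 Å too long. The potential was trained to match ωB97M-V with def2-TZVPD. To agree with DFT on like steps, the energy of the separated reactants was raised by four tenths of a kcal/mol.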